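`C[c:7]1[n:2][n:11][cH:4][n:5][n:8]1.C[Si](C)(C)O[CH:3]=[CH2:6]>>C[Si](C)(C)O[C@@H:3]1[C@:7]2(C)[N:2]=[N:11][C@@H:4]([N:5]=[N:8]2)[CH2:6]1`

`C[c:7]1[n:2][n:11][cH:4][n:5][n:8]1.[CH2:3]=[CH2:6]>>C[C@@:7]12[N:2]=[N:11][C@@H:4]([N:5]=[N:8]1)[CH2:6][CH2:3]2`

One class holds both reactions shown: taken from left to right as drawn, either one is a Diels-Alder reaction of an azine with an alkene or allene.

Both reactions start from the same molecule, a six-membered ring of four nitrogens and two carbons, with a methyl group on one carbon and a hydrogen on the other. The methyl-bearing carbon is C7 and the other carbon is C4; going round the ring, the atoms run C7, N2, N11, C4, N5, N8. Its partner on the left-hand side is an alkene with the double bond C3-C6, and C6 is a methylene end in both reactions. The right-hand side of each reaction is one molecule. C7-C3 forms and C4-C6 forms, and these are the two new bonds. C3-C6 drops to a single bond. In the old ring, C7-N2, C7-N8, N11-C4 and N5-C4 each drop to a single bond, while N2-N11 and N8-N5 each rise to a double bond. No drawn link between atoms is gone: C7 and C4 now stand at the ends of three bridges, N2-N11, N8-N5 and C3-C6. The one group changed stands on C3, an atom whose bonds change, on both sides of the reaction: a trimethylsiloxy group, joined through its oxygen, in the trimethylsiloxy member, and a hydrogen in the hydrogen member.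

Two reaction energies within 1.0 kcal/mol of each other are too close to call; otherwise the more negative one is named as the lower; neither the kind of energy nor the medium changes: each number is an electronic reaction energy in the gas phase; the same structures, those optimised at B3LYP-D3(BJ)/def2-SVP, are used at both levels; for both members the reaction energy is taken between the separate, relaxed molecules of the two sides, right-hand side less left-hand side.

The trimethylsiloxy member has a reaction energy of -20.7 kcal/mol at B3LYP-D3(BJ)/def2-SVP, the hydrogen member one of -24.9 kcal/mol; the difference comes to 4.2 kcal/mol, and the lower value belongs to the hydrogen member.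

The trimethylsiloxy member's reaction energy at B3LYP-D3(BJ)/def2-TZVP amounts to -14.3 kcal/mol, the hydrogen member's to -20.2 kcal/mol; the hydrogen member's reaction energy is the lower of the two, by 5.9 kcal/mol.

On paper, the hydrogen member's reaction forwards and the trimethylsiloxy member's backwards add up to an exchange, whose energy is the hydrogen member's reaction energy less the trimethylsiloxy member's.

Putting B3LYP-D3(BJ)/def2-TZVP in place of B3LYP-D3(BJ)/def2-SVP shifts the trimethylsiloxy member's reaction energy by +6.4 kcal/mol and the hydrogen member's by +4.7 kcal/mol; that takes the difference from -4.2 kcal/mol to -5.9 kcal/mol: a change of 1.7 kcal/mol.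

For this class the count runs over 319 pairs, which draw on 277 reactions: signs aside, the median is 5.9 kcal/mol for a reaction energy's shift and 0.6 kcal/mol for a difference's change, and 1.2 kcal/mol bounds the change in eight pairs out of ten; of 233 pairs with a lower member at B3LYP-D3(BJ)/def2-SVP, that member is still the lower at B3LYP-D3(BJ)/def2-TZVP in 206, the other one in none, and the call is too close in 27; this pair was itself counted for the class.

Given a further pair from this class, the difference at B3LYP-D3(BJ)/def2-SVP serves as the estimate at B3LYP-D3(BJ)/def2-TZVP, to within 1.2 kcal/mol eight times out of ten; the ranking is kept in 206 of 233 ranked pairs; one reaction energy alone shifts by 5.9 kcal/mol in the median, at least double the 0.6 kcal/mol of a difference; the accuracy of either level is not what these counts test.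

For this pair the rule is off by 1.7 kcal/mol, a miss outside the 1.2 kcal/mol that covers eight pairs in ten; at B3LYP-D3(BJ)/def2-SVP as at B3LYP-D3(BJ)/def2-TZVP, the lower reaction energy belongs to the hydrogen member.

How often such an estimate holds was counted on some computed cases of the class; for further cases it may hold less often.

On the same geometries the more reliable ωB97M-V/def2-TZVP gives reaction energies of -22.5 kcal/mol for the trimethylsiloxy member and -27.8 kcal/mol for the hydrogen member.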